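`C/[N:6]=[CH:5]/[CH:7]=[C:1](/C=O)[CH3:9]`

Notes to self, reading the drawing: N6 carries a methyl group and a double bond to C5, C5 and C7 each carry one hydrogen, and C1 carries a formyl group beside the methyl carbon C9, which holds the migrating H9. The reaction as drawn: `C/[N:6]=[CH:5]/[CH:7]=[C:1](/C=O)[CH3:9]>>C[NH:6]/[CH:5]=[CH:7]\[C:1](C=O)=[CH2:9]`. The step drawn here, read from left to right, is a [1,5] sigmatropic shift of hydrogen from a methyl group, cis to the imine carbon and facing the lone pair of nitrogen, to the nitrogen of a 1-azadiene, giving a dienamine. The reactant has its double bonds at C5-N6 and C1-C7, linked by the C7-C5 single bond. In the step, H9-C9 breaks and H9-N6 forms. C5-N6 drops to a single bond, C7-C5 rises to a double bond, C1-C7 drops to a single bond, and C9-C1 rises to a double bond. In the product, N6 bears the former H9, its methyl group and C5, and C9 is a methylene end on C1. On geometries from B3LYP-D3(BJ)/def2-SVP throughout: electronic energies in the gas phase, with barriers from the reactant at its lowest located minimum. From M06-2X/def2-TZVP to ωB97M-V/def2-TZVP this step's barrier goes from 30.9 kcal/mol to 31.6 kcal/mol: by +0.7 kcal/mol. Its class, 193 steps computed alike, has a median of +0.5 kcal/mol for that change, with eight of ten from +0.2 kcal/mol to +0.8 kcal/mol: this step lies inside that span. For a next step computed alike expect the barrier at ωB97M-V/def2-TZVP within 0.3 kcal/mol of its barrier at M06-2X/def2-TZVP plus the class's median: among the steps counted the allowance covered eight of ten or more. This step's own barriers, 30.9 kcal/mol at M06-2X/def2-TZVP and 31.6 kcal/mol at ωB97M-V/def2-TZVP, differ by 0.7 kcal/mol; the sum with the median, 31.4 kcal/mol, is 0.2 kcal/mol off, within the allowance. The 193 steps counted include this step.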